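`CC(C)/[CH:9]=[N+:6](\C)[CH2-:8].Cl[C:4]#[CH:2]>>CC(C)[C@H:9]1[N:6](C)[CH2:8][CH:2]=[C:4]1Cl`

`CC(C)/[CH:9]=[N+:6](\C)[CH2-:8].Br[C:4]#[CH:2]>>CC(C)[C@@H:9]1[N:6](C)[CH2:8][CH:2]=[C:4]1Br`

Taken from left to right as drawn, the one reaction is a 1,3-dipolar cycloaddition of an azomethine ylide to an alkyne and so is the other.

One atom is swapped between the two drawings: the chloro member carries chlorine on C4 where the bromo member carries bromine. On the left of each reaction stand two molecules. One is the ylide: N6 carries a methyl group and the positive charge, a double bond joins it to C9, which bears an isopropyl group, and C8, a methylene end with the negative charge, is bonded to it as well. The other is a terminal alkyne, with hydrogen on C2, the halogen on C4 and a triple bond between those two carbons. On the right of each stands one neutral molecule, a ring of five atoms: N6, C8, C2, C4 and C9. The right-hand side has two bonds that the left-hand side lacks, C9-C4 and C8-C2, the same two in both members. No bond is gone outright. C9-N6 drops to a single bond, and C4-C2 is a double bond in the ring. The halogen stands directly on C4, an atom whose bonds change, on both sides: on the left at the end of the alkyne, on the right on a ring carbon that also holds C9.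

One definition serves both members: right-hand side less left-hand side, taken between the separate, relaxed molecules of the two sides; reactants and products keep their gas-phase structures, and the solvent model is applied to these in a single-point calculation; lower means more negative or less positive, and a lower member is named only where the two differ by more than 1.0 kcal/mol; the four reaction energies are electronic energies, computed at B3LYP-D3(BJ)/def2-SVP.

The chloro member has a reaction energy of -98.8 kcal/mol in the gas phase, the bromo member one of -97.7 kcal/mol, so that the chloro member lies 1.1 kcal/mol lower.

The chloro member's reaction energy in a conductor-like polarizable continuum model of toluene amounts to -97.2 kcal/mol, the bromo member's to -96.0 kcal/mol; the difference comes to 1.2 kcal/mol, and the lower value belongs to the chloro member.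

Subtracting the chloro member's reaction energy from the bromo member's gives the energy of a formal exchange: the bromo member's reaction forwards, the chloro member's backwards.

The shifts from the gas phase to the conductor-like model of toluene are +1.6 kcal/mol (the chloro member) and +1.7 kcal/mol (the bromo member): the difference goes from +1.1 kcal/mol to +1.2 kcal/mol, a change of 0.1 kcal/mol.

From 374 reactions of this class 545 pairs were formed and counted: a pair's difference changes by a median of 0.4 kcal/mol, against 2.3 kcal/mol for a reaction energy alone, both as sizes; in eight pairs out of ten the change is 0.8 kcal/mol or less; ranking is possible in the gas phase for 468 pairs: in the conductor-like model of toluene the ranking comes out the same in 462, opposite in none, too close to call in 6; this pair was itself counted.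

Looking ahead to the next pair of this class, the difference in the gas phase is kept as the estimate in the conductor-like model of toluene, with 0.8 kcal/mol either way covering eight cases out of ten; the lower member stays the lower in 462 of 468 pairs that can be ranked; the 0.4 kcal/mol of a difference compares with 2.3 kcal/mol for a reaction energy on its own: at least double; the accuracy of the continuum model is not what these counts test.

The rule, applied to this pair, misses by 0.1 kcal/mol, within the 0.8 kcal/mol allowed; the ranking is the same both times: the chloro member lies lower in the gas phase and in the conductor-like model of toluene.

How often such an estimate holds was counted on some computed cases of the class; for further cases it may hold less often.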